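Bonds form and break around ruthenium as this carbene complex with its held alkene turns into a ruthenacyclobutane: `[Ru:4]<-1(<-[C]2N(C=CN2c2c(C)cc(C)cc2C)c2c(cc(C)cc2C)C)([Cl:1])([Cl:3])(=[CH:5]C)<-[CH2:2]=[CH:6]1CCCCCC#CC#C/C(=C/C(=O)C)O>>[Ru:4]1([C@@H:6]([CH2:2][C@H:5]1C)CCCCCC#CC#C/C(=C/C(C)=O)O)([Cl:3])([Cl:1])<-[C]1N(c2c(C)cc(cc2C)C)C=CN1c1c(C)cc(C)cc1C`. As drawn, C5-C2 forms; the side-on hold of the alkene gives way to a bond from C6 to Ru4. The step is a cycloaddition of a bound alkene to a ruthenium-carbon double bond. Arrows in the drawing mark atoms through which ligands lend electrons to the metal, and neighbouring carbons with arrows are held side-on as one unit. At the start Ru4 bears a dimesityl imidazolylidene carbene and two chloride ligands. The carbene carbon C5 carries a methyl group, C2 is a bare methylene, and C6 carries a chain that ends in a diyne and a hydroxy enone. The finished ring contains Ru4, C5, C2 and C6, with the methyl group and the chain on the carbons flanking C2. The mesityl rings sit on the nitrogens of the carbene ring and take no part in the new bonds. The origin of energies and coordinates is a neural network potential, OrbMol v2; OrbMol v2 imitates ωB97M-V/def2-TZVPD, and a small network taught at that level on similar steps corrected both geometries and energies. The complex was taken as a singlet throughout.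

The forecaster had the drawing, the kind of step, the method and a note on the starting form, and no number. The forecaster read the metal as holding an ethylidene at C5 and a side-on terminal alkene at C2 and C6, with the long chain on C6. It judged that the strongly donating imidazolylidene pushed electron density into this reacting pair while the chlorides stayed as spectators. It reasoned that closure should come easily, as the alkene was already held and aligned with the carbene, no ligand had to leave, and little reorganisation was needed. It also judged that joining the bare methylene to the carbene carbon was the least hindered pairing, and it expected the methyl group and the chain to press somewhat against the mesityl rings and the chlorides, adding a little to a small barrier. For the energy change, it weighed the new carbon-carbon and metal-carbon sigma bonds against the lost carbene and alkene pi bonds. It reasoned that ring strain, crowding and the alkyl substituents would offset part of that gain, leaving the metallacycle slightly downhill from the alkene adduct. It placed the saddle fairly early or near the middle of a flat path, with the forming bond still long, well short of van der Waals contact but far from finished.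

Zero-point energy is left out of the electronic energies. Barriers are counted from the starting minimum, in gas-phase electronic energy. The path crosses a saddle point 2.4 kcal/mol above the start. The path was followed from a single starting conformer. The second minimum sits 2.6 kcal/mol below the first. One barrier of the step, forward or back, lies near the method's error. For the barrier the guess came to 6.0 kcal/mol, 3.6 kcal/mol too high. The guess of -3.0 kcal/mol for end minus start came out 0.4 kcal/mol too low.

The new ring can be followed through its lengths and its angle at the metal. Ru4-C5 goes from 1.81 Å at the outset to 1.85 Å at the top and to 1.95 Å at the finish. C6-C2 measures 1.41 Å at the top, against 1.36 Å at the outset and 1.58 Å at the finish. Ru4-C6 runs from 2.13 Å at the top to 1.95 Å at the finish. The angle C5-Ru4-C6 is 110° at the outset, 98° at the top and 89° at the finish. Both chlorides stay on Ru4 throughout. At the top the angle Cl3-Ru4-Cl1 comes to 178°; it is 175° at the outset and 179° at the finish. It is not drawn, but at the end C2 is in contact with Ru4; at the top Ru4-C2 is 2.27 Å, at the finish 2.20 Å. C5-C2 passes from 2.11 Å at the top to 1.59 Å at the finish. On C5-C2 at the saddle point the forecaster gave 2.15 Å, which is 0.04 Å too long.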